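Which bonds have to be made and which broken, and between which labelled atoms, is read off the reaction as drawn: `[CH2:1]=[S+:9][O-:2].CO/[CH:3]=[CH:6]/C=O>>CO[C@@H:3]1[O:2][S:9][CH2:1][C@H:6]1C=O`. As drawn, from left to right, this step is a 1,3-dipolar cycloaddition of a sulfine (a thiocarbonyl oxide) to an alkene. Two bonds have to be made, C1-C6 and O2-C3. No bond is broken outright as drawn: C1-S9 drops to a single bond, and C6-C3 drops to a single bond. The sulfine, `[CH2:1]=[S+:9][O-:2]`, is a chain of three heavy atoms with S9 in the middle. C1 is a methylene end, doubly bonded to S9 and carrying two hydrogens. S9 bears the formal positive charge, and O2, the other end of the chain, bears the formal negative charge. The new bonds start from the two ends, C1 and O2, while S9 receives no new partner. The alkene, `CO/[CH:3]=[CH:6]/C=O`, has its double bond between C3 and C6, with the two substituents drawn trans to each other. C3 carries a methoxy group and one hydrogen. C6 carries a formyl group and one hydrogen. Each alkene carbon meets one end of the sulfine: C1 is joined to the formyl-bearing C6, and O2 to the methoxy-bearing C3. The product, `CO[C@@H:3]1[O:2][S:9][CH2:1][C@H:6]1C=O`, has one new ring, closed through C1, S9, O2, C3 and C6, and its sulfur and oxygen carry no formal charge. C3 now bears two oxygens, O2 and the methoxy oxygen, and C6 bears the formyl group beside its new link to C1. Both C3 and C6 are drawn as stereocentres. At the saddle point the reacting atoms form a ring of five atoms, with an exo shape and with the formyl group s-trans to the reacting C3-C6 double bond. Electronic energies in the gas phase, barriers from the separated molecules; both levels on geometries from B3LYP-D3(BJ)/def2-SVP. At M06-2X/def2-TZVP this step's barrier is 16.7 kcal/mol, at ωB97M-V/def2-TZVP 17.0 kcal/mol: a move by +0.3 kcal/mol. Among the 423 steps of its class computed alike the median move is +0.3 kcal/mol; between -0.3 kcal/mol and +0.8 kcal/mol lie eight of ten: this step lies inside that span. A small median move, +0.3 kcal/mol: on a next step of this class computed alike allow for 0.6 kcal/mol around the barrier at M06-2X/def2-TZVP with the median added: so near the sum came to the barrier at ωB97M-V/def2-TZVP in eight of ten or more of these steps. Tried on this step: 17.0 kcal/mol expected, 17.0 kcal/mol found at ωB97M-V/def2-TZVP: off by 0.0 kcal/mol, inside the allowance.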